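Which groups sit on the atoms that react, as drawn? The step is drawn as `N#CC[N:2]=[N+:1]=[N-:4].CS[C:6]#[CH:8]>>CS[c:6]1[n:2](CC#N)[n:1][n:4][cH:8]1`. As drawn, from left to right, this step is a 1,3-dipolar cycloaddition of an azide to an alkyne.

What does the azide carry? Its three nitrogen atoms form a chain in the order N2, N1, N4. N2 bears a methylene carbon, and that carbon carries a cyano group, which makes the substituent on N2 a cyanomethyl group. N1, in the middle of the chain, has a formal positive charge. N4, at the other end, has a formal negative charge and bears no substituent.

What does the alkyne carry? C6 and C8 are joined by a triple bond. C6 bears a sulfur atom, and the sulfur carries a methyl group, so a methylthio group stands on this reacting carbon. C8 bears a hydrogen atom.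

Which bonds change? Two bonds form, N2-C6 and N4-C8, and each joins one end of the azide chain to one alkyne carbon. No bond breaks in this step. N2-N1, N1-N4 and C6-C8 all remain as bonds between the same atoms.

What is new in the product? A five-membered ring closes, made up of the three nitrogen atoms and the two former alkyne carbons. The cyanomethyl group on N2 and the methylthio group on C6 now stand on neighbouring ring atoms, and C8 is a ring carbon with its hydrogen. The product as drawn carries no formal charges.

On geometries from B3LYP-D3(BJ)/def2-SVP throughout: electronic energies in the gas phase, with barriers from the separated molecules. The barrier of this step: 11.5 kcal/mol at B3LYP-D3(BJ)/def2-SVP; 17.5 kcal/mol at ωB97M-V/def2-TZVP; the move, +6.0 kcal/mol. Eight of ten of the 125 steps of its class computed alike show a move between +5.1 kcal/mol and +6.7 kcal/mol, with a median of +5.8 kcal/mol: this step lies inside that span. A next step of this class computed alike: its barrier at B3LYP-D3(BJ)/def2-SVP plus the class's median, give or take 0.9 kcal/mol, is what to expect at ωB97M-V/def2-TZVP: it held in eight of ten or more of these steps. On this step itself 11.5 kcal/mol with the median added gives 17.3 kcal/mol, 0.2 kcal/mol from the 17.5 kcal/mol at ωB97M-V/def2-TZVP: within that allowance.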